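I start with the anion as drawn: `C[C:4](=O)[O:2][N-:9][C:7](=[O:6])[c:1]1ccccn1`. C7 is a carbonyl carbon and carries O6. N9 carries the formal negative charge. O2 links N9 to the acetyl carbon C4. C1 is the ring carbon bonded to C7.

Now the whole step: `C[C:4](=O)[O:2][N-:9][C:7](=[O:6])[c:1]1ccccn1>>C[C:4](=O)[O-:2].c1cc[c:1]([N:9]=[C:7]=[O:6])nc1`. I read three bonds off it. C1-N9 forms. C1-C7 breaks. N9-O2 breaks. The ring moves from C7 to N9, and O2 leaves with the acetyl group.

The partner structure is `C[C:4](=O)[O:2][N-:9][C:7](=[O:6])[c:1]1ccoc1`. Only the ring is different. The 2-pyridyl ring has six atoms, one of them nitrogen. The 3-furyl ring has five atoms, one of them oxygen. The change sits on a reacting atom: C1 gains one bond and loses another. In the 2-pyridyl member C1 stands directly next to the ring nitrogen. In the 3-furyl member one carbon stands between C1 and the ring oxygen.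

The forecaster pictured C1 partly bonded to both C7 and N9 with positive character on it. The forecaster reasoned that the migrating ring would need to stabilise that deficit. The forecaster judged the 3-furyl ring a good migrating group, with its ring oxygen pushing density around the ring. The forecaster thought the 2-pyridyl ring would destabilise that positive character, with withdrawal by the adjacent ring nitrogen strongest at C1. It also expected the ring nitrogen lone pair to repel N9 and the departing oxygen. Both effects should point the same way, and the 3-furyl member should have the clearly lower barrier. The forecaster guessed a size for that gap too.

What follows is electronic energy at ωB97M-V/def2-TZVP on geometries from B3LYP-D3(BJ)/ma-def2-SVP (with p functions on hydrogen) in a conductor-like polarizable continuum model of water wherever nothing else is named, with each barrier counted from the reactant at its lowest located minimum; the geometries were optimised in that medium too. On the order of the two barriers, the blind forecast that the 3-furyl member would have the lower barrier does not hold: the barrier in electronic energy above the reactant at its lowest located minimum at ωB97M-V/def2-TZVP//B3LYP-D3(BJ)/ma-def2-SVP (with p functions on hydrogen) in a conductor-like polarizable continuum model of water for the 3-furyl member, 32.3 kcal/mol, is higher than that for the 2-pyridyl member, 30.0 kcal/mol. The blind forecast of 4.0 kcal/mol for the gap by which the 3-furyl member would lie below the other, both barriers taken in electronic energy above the reactant at its lowest located minimum at ωB97M-V/def2-TZVP//B3LYP-D3(BJ)/ma-def2-SVP (with p functions on hydrogen) in a conductor-like polarizable continuum model of water, came out 6.3 kcal/mol too large. Member against member, the barrier in electronic energy above the reactant at its lowest located minimum at ωB97M-V/def2-TZVP//B3LYP-D3(BJ)/ma-def2-SVP (with p functions on hydrogen) in a conductor-like polarizable continuum model of water of the 2-pyridyl member lies 2.3 kcal/mol below that of the 3-furyl member.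

Now I open up the two transition states. By bond order is meant the Wiberg bond order in the IAO basis, at B3LYP-D3(BJ)/ma-def2-SVP (with p functions on hydrogen). The transition state is central in both members.

The ring hangs on C7 through C1. My next bond is C1-C7. The share of its change in bond order that C1-C7 has made at the transition state of the 2-pyridyl member, 36%, is larger than that at the transition state of the 3-furyl member, 29%.

I set N9-O2 against the other two bonds, one member at a time. At the transition state of the 2-pyridyl member, C1-C7 is less advanced than N9-O2, and at the transition state of the 2-pyridyl member, C1-N9 is less advanced than N9-O2. At the transition state of the 3-furyl member, N9-O2 is further along than C1-C7, and N9-O2 is further along than C1-N9 at the transition state of the 3-furyl member.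

What of C1-N9 and N9-O2 across the pair, and how evenly do the bonds change? The two members are about the same in the mean share of their change in bond order that the three forming and breaking bonds have made, the share of its change in bond order that C1-N9 has made, the share of its change in bond order that N9-O2 has made and the synchronicity, all at the transition state.

I go on to where the step ends, with the two products apart. The reaction energy in electronic energy between the separate, relaxed molecules of the two sides at ωB97M-V/def2-TZVP//B3LYP-D3(BJ)/ma-def2-SVP (with p functions on hydrogen) in a conductor-like polarizable continuum model of water for the 3-furyl member, -22.1 kcal/mol, is higher than that for the 2-pyridyl member, -29.7 kcal/mol.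

Last, I look at the same pair once more. The barrier in electronic energy above the reactant at its lowest located minimum at B3LYP-D3(BJ)/ma-def2-SVP (with p functions on hydrogen) in a conductor-like polarizable continuum model of water for the 2-pyridyl member, 26.3 kcal/mol, is lower than that for the 3-furyl member, 28.7 kcal/mol.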